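`CC(=O)/[CH:5]=[N+:1](/C)[O-:8].O=C1OC[CH:3]=[CH:7]1`

Let us start with what sits on the reacting atoms. C5 carries an acetyl group and is double bonded to N1, and N1 bears a methyl group and the negatively charged O8. In the other partner, C7 stands next to the lactone carbonyl, while C3 stands next to the ring methylene that leads to the ring oxygen. On the board we draw `CC(=O)/[CH:5]=[N+:1](/C)[O-:8].O=C1OC[CH:3]=[CH:7]1>>CC(=O)[C@@H:5]1[N:1](C)[O:8][C@@H:3]2COC(=O)[C@H:7]12`. The step drawn here, read from left to right, is a 1,3-dipolar cycloaddition of a nitrone to an alkene. C5-C7 and O8-C3 are the two new bonds, and C5-N1 and C7-C3 each drop to a single bond.

What height should we put on this? The forecaster reasoned that both partners were electron-poor, with the acetyl on C5 and the lactone carbonyl beside C7. It reasoned that neither would be a good donor toward the other, and it expected a wider frontier-orbital gap than for a plain alkene. That mismatch should push the barrier up. The forecaster expected the exo and s-cis approach to moderate that rise. Two pi bonds should become two sigma bonds, so the step should release energy. The forecaster thought the lost conjugation of the acetyl and the lactone carbonyl would temper that release, and it thought the new cis-fused bicyclic framework would temper it as well.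

Now for the calculation, and first its convention: the setting, unless another is named: electronic energy, ωB97M-V/def2-TZVP//B3LYP-D3(BJ)/def2-SVP, the gas phase, with a barrier measured from the separated molecules. The climb to the saddle point comes out as a barrier that comes to 11.9 kcal/mol in electronic energy above the separated molecules at ωB97M-V/def2-TZVP//B3LYP-D3(BJ)/def2-SVP in the gas phase. On the height of that climb, the blind forecast of 19.0 kcal/mol for the barrier in electronic energy above the separated molecules at ωB97M-V/def2-TZVP//B3LYP-D3(BJ)/def2-SVP in the gas phase was 7.1 kcal/mol too high.

That is the bare electronic energy, and we can go through the other kinds one at a time. Zero-point energy is the vibrational energy that a molecule keeps even in its lowest vibrational state. Counting it, we arrive at a barrier that comes to 13.0 kcal/mol in electronic energy with zero-point energy above the separated molecules at ωB97M-V/def2-TZVP//B3LYP-D3(BJ)/def2-SVP in the gas phase. Enthalpy comes next, with a barrier that comes to 12.5 kcal/mol in enthalpy above the separated molecules at ωB97M-V/def2-TZVP//B3LYP-D3(BJ)/def2-SVP in the gas phase. For the free energy we write down a barrier that comes to 26.4 kcal/mol in free energy (harmonic, 1 atm) above the separated molecules at ωB97M-V/def2-TZVP//B3LYP-D3(BJ)/def2-SVP in the gas phase. Treating the low modes after Grimme gives a barrier that comes to 26.7 kcal/mol in free energy (low modes after Grimme, 1 atm) above the separated molecules at ωB97M-V/def2-TZVP//B3LYP-D3(BJ)/def2-SVP in the gas phase. Changing the standard state brings us to a barrier that comes to 24.8 kcal/mol in free energy (low modes after Grimme, 1 M) above the separated molecules at ωB97M-V/def2-TZVP//B3LYP-D3(BJ)/def2-SVP in the gas phase. The harmonic counterpart at that standard state is a barrier that comes to 24.5 kcal/mol in free energy (harmonic, 1 M) above the separated molecules at ωB97M-V/def2-TZVP//B3LYP-D3(BJ)/def2-SVP in the gas phase.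

Next, where do we start the count? The two partners can also sit in a complex, and from that minimum we write a barrier that comes to 18.2 kcal/mol in electronic energy above the complex of the two partners at ωB97M-V/def2-TZVP//B3LYP-D3(BJ)/def2-SVP in the gas phase. The same zero with the Grimme treatment gives a barrier that comes to 19.9 kcal/mol in free energy (low modes after Grimme, 1 atm) above the complex of the two partners at ωB97M-V/def2-TZVP//B3LYP-D3(BJ)/def2-SVP in the gas phase. We also want the distance between the two zeros themselves. Counted from the complex of the two partners the barrier in electronic energy at B3LYP-D3(BJ)/def2-SVP in the gas phase is 9.0 kcal/mol higher than counted from the separated molecules. One caution: in a basis of this size each partner borrows the other's basis functions once the two are close, which lowers the complex and the transition state by a few kcal/mol against the separated molecules (basis-set superposition).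

Where does the step lead? We note a reaction energy of -14.0 kcal/mol in electronic energy between the minima at the two ends of the path at B3LYP-D3(BJ)/def2-SVP in the gas phase. The path ends with a reaction energy of -22.2 kcal/mol in electronic energy between the minima at the two ends of the path at ωB97M-V/def2-TZVP//B3LYP-D3(BJ)/def2-SVP in the gas phase. The two sides show a reaction energy of -30.3 kcal/mol in electronic energy between the separate, relaxed molecules of the two sides at ωB97M-V/def2-TZVP//B3LYP-D3(BJ)/def2-SVP in the gas phase. The blind forecast of -26.0 kcal/mol for the reaction energy in electronic energy between the separate, relaxed molecules of the two sides at ωB97M-V/def2-TZVP//B3LYP-D3(BJ)/def2-SVP in the gas phase was 4.3 kcal/mol too high.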